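In `O=[C:9](O)[O:6]/[N:2]=N/O` the carbon C9 belongs to a carbonic acid group: it carries a carbonyl oxygen, a hydroxyl group and the bridging oxygen O6. O6 is bonded in turn to N2, and N2 is doubly bonded to a second nitrogen that bears a hydroxyl group of its own.

What must change to reach `O=[C:9](O)/[N+:2](=N\O)[O-:6]`? The carboxyl carbon moves from O6 to the neighbouring N2. C9-N2 forms and C9-O6 breaks, while O6 stays on N2. As drawn, N2 ends with a positive formal charge and O6 with a negative one.

What shape does the saddle point have? The reacting atoms C9, O6 and N2 form a ring of three atoms there. The saddle point and the minima on both sides of it were optimised at B3LYP-D3(BJ)/def2-SVP; every other level enters as a single point on those structures.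

How high is the barrier of this shift, and how does its value depend on the level named with it? A convention comes before any energy: what follows is electronic energy at B3LYP-D3(BJ)/def2-SVP in the gas phase wherever nothing else is named, with each barrier counted from the minimum at the reactant end of the path.

What does leaving out the dispersion correction do, with the basis set kept? In the calculation, set against B3LYP-D3(BJ)/def2-SVP, B3LYP/def2-SVP//B3LYP-D3(BJ)/def2-SVP moves the barrier, counted from the minimum at the reactant end of the path, by 0.2 kcal/mol, which counts as about the same, both in electronic energy in the gas phase.

What does the next level do? Here set against B3LYP-D3(BJ)/def2-SVP, M06-2X/def2-TZVP//B3LYP-D3(BJ)/def2-SVP raises the barrier, counted from the minimum at the reactant end of the path, by 3.6 kcal/mol, both in electronic energy in the gas phase.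

And the remaining one? For it, set against B3LYP-D3(BJ)/def2-SVP, ωB97M-V/def2-TZVP//B3LYP-D3(BJ)/def2-SVP raises the barrier, counted from the minimum at the reactant end of the path, by 2.3 kcal/mol, both in electronic energy in the gas phase.

Which barriers stand behind these shifts? In the same order of levels, keeping the structures of the saddle point and of the minima on both sides as B3LYP-D3(BJ)/def2-SVP gave them, the barrier in electronic energy above the minimum at the reactant end of the path in the gas phase is 50.4 kcal/mol at B3LYP-D3(BJ)/def2-SVP, 50.6 kcal/mol at B3LYP/def2-SVP, 54.1 kcal/mol at M06-2X/def2-TZVP and 52.7 kcal/mol at ωB97M-V/def2-TZVP.

Where does the product lie relative to the reactant? The geometry's own level gives a 15.5 kcal/mol reaction energy in electronic energy between the minima at the two ends of the path at B3LYP-D3(BJ)/def2-SVP in the gas phase. The single points yield a 16.3 kcal/mol reaction energy in electronic energy between the minima at the two ends of the path at B3LYP/def2-SVP//B3LYP-D3(BJ)/def2-SVP in the gas phase. Next comes a 22.4 kcal/mol reaction energy in electronic energy between the minima at the two ends of the path at M06-2X/def2-TZVP//B3LYP-D3(BJ)/def2-SVP in the gas phase. The series closes with a 21.9 kcal/mol reaction energy in electronic energy between the minima at the two ends of the path at ωB97M-V/def2-TZVP//B3LYP-D3(BJ)/def2-SVP in the gas phase.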